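`C/[CH:8]=[S+:4]/[O-:2].CC(C)(C)[C:5]#[CH:3]`

Both reactions start from the same molecule, `[CH:3]#[C:5]C(C)(C)C`, with a tert-butyl group on C5, a hydrogen on C3 and a triple bond between them. Both also use the same chain of atoms in the other molecule: C8 doubly bonded to S4, and S4 bonded to O2, with a positive charge drawn on S4 and a negative one on O2. The methyl reaction is drawn as `C/[CH:8]=[S+:4]/[O-:2].CC(C)(C)[C:5]#[CH:3]>>CC(C)(C)[C:5]1=[CH:3][O:2][S:4][C@@H:8]1C` and the acetyl reaction as `CC(=O)/[CH:8]=[S+:4]/[O-:2].CC(C)(C)[C:5]#[CH:3]>>CC(=O)[C@@H:8]1[S:4][O:2][CH:3]=[C:5]1C(C)(C)C`. In each, C8-C5 forms and O2-C3 forms. The product ring holds five atoms: C5, C3, O2, S4 and C8.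

What differs is the group on C8: methyl in `C/[CH:8]=[S+:4]/[O-:2]`, acetyl in `CC(=O)/[CH:8]=[S+:4]/[O-:2]`. This group stands directly on a reacting atom, as C8 is one end of the new bond C8-C5. What does the exchange do to the barrier? Is it felt at C8-C5 alone, or also at O2-C3 on the other side of the forming ring? Where does the step end?

The barrier comes next. For the energies that now follow, unless the sentence names something else, read every energy as electronic energy at ωB97M-V/def2-TZVP on geometries from B3LYP-D3(BJ)/def2-SVP in the gas phase and every barrier as measured from the separated molecules. In the calculation, going from the methyl member to the acetyl member lowers the barrier in electronic energy above the separated molecules at ωB97M-V/def2-TZVP//B3LYP-D3(BJ)/def2-SVP in the gas phase by 2.1 kcal/mol, from 25.9 kcal/mol to 23.8 kcal/mol.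

Now the transition state of each member. The group stands on C8. The next bond to ask about is C8-C5, and then O2-C3. The yardstick for a bond's progress comes from the calculation: the bond orders are of Wiberg's kind, in the IAO basis, at B3LYP-D3(BJ)/def2-SVP. How do the two new bonds stand against each other in each member? C8-C5 and O2-C3 are about equally far along at the transition state of the methyl member. Turning to the acetyl group on C8, O2-C3 and C8-C5 are about equally far along at the transition state of the acetyl member.

How do the two members compare, bond by bond? Across the pair, the two members are about the same in the C8-C5 distance, the O2-C3 distance, the mean share of their change in bond order that the two forming bonds have made and the synchronicity, all at the transition state. And where on the path does the saddle point lie? Along the path, the transition state is early in both members.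

Where does the step end? In both products C8-S4 drops to a single bond, C5-C3 stands as a double bond inside the ring, and S4 and O2 carry no formal charge. For these products, the reaction energy in electronic energy between the separate, relaxed molecules of the two sides at ωB97M-V/def2-TZVP//B3LYP-D3(BJ)/def2-SVP in the gas phase for the acetyl member, -51.7 kcal/mol, is lower than that for the methyl member, -48.0 kcal/mol.

And the barrier at the level of the geometries themselves? The barrier in electronic energy above the separated molecules at B3LYP-D3(BJ)/def2-SVP in the gas phase for the acetyl member, 12.4 kcal/mol, is lower than that for the methyl member, 15.1 kcal/mol.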